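Student: How high is the barrier for closing this triene to a ring, and does the number depend on how it is quoted?

Tutor: Start with the drawing. The reactant `FC(F)(F)O/[CH:7]=[CH:2]/[CH:5]=[CH:6]\[CH:8]=[CH2:4]` is a chain of six carbons with three double bonds, and one chain end, C7, carries a trifluoromethoxy group, while the other end, C4, is a plain methylene. No other reacting atom bears a substituent. In the product `FC(F)(F)O[C@@H:7]1[CH2:4][CH:8]=[CH:6][CH:5]=[CH:2]1` the new bond C4-C7 forms, so a six-membered ring closes. C4-C8 drops to a single bond, as do C6-C5 and C2-C7, while C8-C6 rises to a double bond and so does C5-C2.

From the structures alone, the forecaster reasoned that the trifluoromethyl group would cancel the donation from oxygen. It therefore expected the barrier to stay close to that of the unsubstituted triene. For the reaction energy, the forecaster argued that one pi bond would be traded for a sigma bond, while the conjugation of the triene and of the oxygen lone pair with the chain would be lost. It expected a release of energy somewhat weaker than for the parent.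

Now the energies need a convention: unless something else is named, an energy here is an electronic energy at ωB97M-V/def2-TZVP on geometries from B3LYP-D3(BJ)/def2-SVP in the gas phase, and a barrier is counted from the minimum at the reactant end of the path. For the closure the calculation gives an 18.6 kcal/mol barrier in electronic energy above the minimum at the reactant end of the path at ωB97M-V/def2-TZVP//B3LYP-D3(BJ)/def2-SVP in the gas phase. On the height of the climb, the blind forecast of 31.0 kcal/mol for the barrier in electronic energy above the minimum at the reactant end of the path at ωB97M-V/def2-TZVP//B3LYP-D3(BJ)/def2-SVP in the gas phase lies 12.4 kcal/mol over the calculated value. The two ends of the path are separated by a -28.0 kcal/mol reaction energy in electronic energy between the minima at the two ends of the path at ωB97M-V/def2-TZVP//B3LYP-D3(BJ)/def2-SVP in the gas phase. The blind forecast of -12.0 kcal/mol for the reaction energy in electronic energy between the minima at the two ends of the path at ωB97M-V/def2-TZVP//B3LYP-D3(BJ)/def2-SVP in the gas phase lies 16.0 kcal/mol over the calculated value.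

The same saddle point can be quoted at other levels: with the saddle point and the minima on both sides kept as optimised at B3LYP-D3(BJ)/def2-SVP, the barrier in electronic energy above the minimum at the reactant end of the path in the gas phase comes to 16.1 kcal/mol at B3LYP-D3(BJ)/def2-SVP, 15.1 kcal/mol at PBE0-D3(BJ)/def2-SVP, 15.4 kcal/mol at PBE0-D3(BJ)/def2-TZVP and 18.6 kcal/mol at ωB97M-V/def2-TZVP. Against the geometry's own level, going from B3LYP-D3(BJ)/def2-SVP to PBE0-D3(BJ)/def2-SVP//B3LYP-D3(BJ)/def2-SVP, in electronic energy in the gas phase, moves the barrier, counted from the minimum at the reactant end of the path, by 1.0 kcal/mol, which counts as about the same. Likewise, going from B3LYP-D3(BJ)/def2-SVP to PBE0-D3(BJ)/def2-TZVP//B3LYP-D3(BJ)/def2-SVP, in electronic energy in the gas phase, moves the barrier, counted from the minimum at the reactant end of the path, by 0.7 kcal/mol, which counts as about the same.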